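I take nothing on trust here, so the drawing comes first. The reaction as drawn is `C=C[C:1]#[N+:2][O-:5].O=C(C(F)(F)F)[C:8]1=[CH:7]CCC1>>C=C[C:1]1=[N:2][O:5][C@@:8]2(C(=O)C(F)(F)F)CCC[C@@H:7]12`. As drawn, from left to right, this step is a 1,3-dipolar cycloaddition of a nitrile oxide to an alkene.

On the left, C1 carries a vinyl group and is joined by a triple bond to N2. N2 bears the formal positive charge and holds O5, which bears the formal negative one. In the other molecule, C7 and C8 are the two carbons of a double bond in a five-membered carbon ring. C7 carries one hydrogen. C8 carries a carbonyl group, and the carbon of that carbonyl carries a trifluoromethyl group.

As drawn, two bonds form: C1-C7 and O5-C8. The product as drawn holds a new five-membered ring. Its atoms are C1, N2, O5, C8 and C7, and it shares C7-C8 with the old ring. C7-C8 drops to a single bond. C1-N2 is drawn triple on the left and double on the right. N2-O5 is drawn single on both sides. The vinyl group stays on C1, and the carbonyl group stays on C8.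

A drawing is silent on energies and distances, and I want both. The terms come next: unless something else is named, an energy here is an electronic energy at B3LYP-D3(BJ)/def2-SVP in the gas phase and a barrier is counted from the complex of the two partners. The bond orders are of Wiberg's kind, in the IAO basis and the charges are IAO charges.

How far apart do C1 and C7 stand, and O5 and C8? In the calculation, at 3% of the stretch of the path in which the bonds change, the electronic energy at B3LYP-D3(BJ)/def2-SVP in the gas phase is 6.0 kcal/mol above the complex of the two partners, with C1-C7 at 2.50 Å (bond order 0.08), O5-C8 at 2.64 Å (0.04).

Where, then, does the transition state lie? The transition state comes at 27% of the stretch of the path in which the bonds change. How high does it stand? The climb comes out as a barrier of 10.3 kcal/mol above the complex of the two partners, in electronic energy at B3LYP-D3(BJ)/def2-SVP in the gas phase. Beside it stands a barrier of 13.8 kcal/mol above the complex of the two partners, in electronic energy at ωB97M-V/def2-TZVP//B3LYP-D3(BJ)/def2-SVP in the gas phase.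

Which of C1-C7 and O5-C8 has come further at that saddle point? C1-C7 is further along than O5-C8 at the transition state. And how far have the two new bonds come between them? Early or late is judged here by the bond orders: on average the two forming bonds have come 24% of their way at the transition state (early under 40%, late over 60%), which makes it early; the place on the way, in per cent of the stretch, is a second measure.

Do C1-C7 and O5-C8 change together, or one after the other? Along the path C1-C7 changes before O5-C8. Where does each bond pass its midpoint? C1-C7 reaches half of its change at 38% of the stretch of the path in which the bonds change, and O5-C8 reaches half of its change at 62% of that stretch. Along the path the bonds change in one stage.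

The same test applies on the other side of the saddle point. What do C1-C7 and O5-C8 show there? Along the computed path, at 74% of the stretch of the path in which the bonds change, the electronic energy at B3LYP-D3(BJ)/def2-SVP in the gas phase is 14.3 kcal/mol below the complex of the two partners, with C1-C7 at 1.58 Å (bond order 0.91), O5-C8 at 1.99 Å (0.55). At 74% of that stretch the path is not yet at its end: the energy there lies 20.5 kcal/mol above the minimum at the product end of the path. Computed for the whole step is a -34.8 kcal/mol reaction energy between the minima at the two ends of the path, in electronic energy at B3LYP-D3(BJ)/def2-SVP in the gas phase. B3LYP-D3(BJ)/def2-SVP puts this step's reaction energy too high: on the same geometries ωB97M-V/def2-TZVP gives -44.2 kcal/mol.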